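Student: In `O=[C:6]1[O:9][CH2:7][C@@H:4]1O>>O[CH:4]=[CH2:7].O=[C:6]=[O:9]`, what becomes of C4-C6 and C7-O9, and how far does the barrier of this step depend on the calculation behind it?

Tutor: The steps classed with this one are steps that start from one molecule, taken from two public data sets and computed anew; they share one pattern of bonds with it: a carbon-carbon bond breaks, a carbon-oxygen bond breaks, a carbon-carbon single bond becomes a double bond and a carbon-oxygen single bond becomes a double bond. Of a structure only the changing bonds, and which of them have an atom in common, decide on membership; 9 non-hydrogen atoms is the largest member's size.

Start with the reactant, `O=[C:6]1[O:9][CH2:7][C@@H:4]1O`, a lactone whose ring has four members: the carbonyl carbon C6, the ring oxygen O9, the methylene carbon C7 and the carbon C4. C6 carries the carbonyl oxygen outside the ring. C4 carries a hydroxyl group and one hydrogen and is the molecule's stereocentre; C7 carries two hydrogens. Two bonds of the ring break: C4-C6 and C7-O9. The other two ring bonds, C4-C7 and O9-C6, each rise to a double bond. At the saddle point the reacting atoms form a ring of four atoms. One molecule gives two. The first is `[CH2:7]=[CH:4]O`, vinyl alcohol, in which C4 now bears the hydroxyl group, one hydrogen and a double bond to the methylene end C7. The second is `O=[C:6]=[O:9]`, carbon dioxide, in which C6 now bears two double bonds to oxygen.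

On geometries from B3LYP-D3(BJ)/def2-SVP throughout: electronic energies in the gas phase, with barriers from the minimum at the reactant end of the path. 43.9 kcal/mol at M06-2X/def2-TZVP, 42.5 kcal/mol at ωB97M-V/def2-TZVP: this step's barrier moves by -1.4 kcal/mol between the two. For that change the class's median is -0.9 kcal/mol over 99 steps computed alike; eight of ten lie between -1.5 kcal/mol and +0.7 kcal/mol; this step lies inside that span. The class's median move, -0.9 kcal/mol, is smaller than the allowance, so it is the allowance that counts; the barrier at ωB97M-V/def2-TZVP of a next step computed alike is estimated by its barrier at M06-2X/def2-TZVP with the class's median added, give or take 1.6 kcal/mol: eight of ten or more of the counted steps lay inside. With nothing added this step's barriers at M06-2X/def2-TZVP and at ωB97M-V/def2-TZVP lie 1.4 kcal/mol apart; the class's median added gives a sum of 43.0 kcal/mol, 0.5 kcal/mol away: within the allowance. The 99 steps counted include this step.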